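I start with the bonds to make and break in `[CH2:5]=[S+:2][O-:3].Fc1cc(F)cc([C:9]#[CH:8])c1>>Fc1cc(F)cc([C:9]2=[CH:8][O:3][S:2][CH2:5]2)c1`. Two bonds have to form: C5-C9 and O3-C8. Neither exists on the left. No bond breaks as drawn, and every atom stays attached to its old neighbours.

I read the left side atom by atom. C5 is a methylene carbon with two hydrogens, doubly bonded to S2. S2 bears the formal positive charge. O3 is singly bonded to S2 and bears the formal negative charge. C5, S2 and O3 make a chain of three atoms.

The other partner is `[CH:8]#[C:9]c1cc(F)cc(F)c1`. Its triple bond runs between C8, which carries the hydrogen, and C9, which carries the aryl ring. That ring holds two fluorine atoms, and they stay untouched in the drawing.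

On the right stands `Fc1cc(F)cc([C:9]2=[CH:8][O:3][S:2][CH2:5]2)c1`. I walk round its new ring: C9, C8, O3, S2, C5, and back to C9. That is a ring of five atoms in the drawn molecule. C5 is joined to C9, the carbon with the aryl ring. O3 is joined to C8, the carbon with the hydrogen. Each of the four atoms C5, O3, C8 and C9 gains a new neighbour. S2 gets none and ends up bonded to C5 and O3 alone.

C5-S2 drops to a single bond. C9-C8 drops to a double bond. S2-O3 is drawn single on both sides, and the formal charges on S2 and O3 are gone on the right.

As drawn, from left to right, this step is a 1,3-dipolar cycloaddition of a sulfine (a thiocarbonyl oxide) to an alkyne.

Now I want numbers, and I fix the terms for them. Barriers are counted from the complex of the two partners; unless something else is named they are given in electronic energy, in the gas phase, at B3LYP-D3(BJ)/def2-SVP. Bond orders are Wiberg bond orders in the IAO basis and charges are IAO charges.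

Where does the transition state lie? The transition state comes at 34% of the stretch of the path in which the bonds change. Judged by how far the bond changes have come, the transition state is early. At that saddle point I look at C5-C9 and O3-C8: at 34% of the stretch of the path in which the bonds change the electronic energy at B3LYP-D3(BJ)/def2-SVP in the gas phase is 20.2 kcal/mol above the complex of the two partners, with C5-C9 at 2.30 Å (bond order 0.30), O3-C8 at 2.03 Å (0.36).

How high is the climb? The calculation gives a 20.2 kcal/mol barrier in electronic energy above the complex of the two partners at B3LYP-D3(BJ)/def2-SVP in the gas phase. Beside it stands a 27.3 kcal/mol barrier in electronic energy above the complex of the two partners at ωB97M-V/def2-TZVP//B3LYP-D3(BJ)/def2-SVP in the gas phase. The path runs in one stage.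

Next I return to C5-C9 and O3-C8: at 75% of the stretch of the path in which the bonds change the electronic energy at B3LYP-D3(BJ)/def2-SVP in the gas phase is 16.1 kcal/mol below the complex of the two partners, with C5-C9 at 1.85 Å (bond order 0.83), O3-C8 at 1.59 Å (0.91). At 75% of that stretch the path is not yet at its end: the energy there lies 43.0 kcal/mol above the minimum at the product end of the path. For the step as drawn I record a -59.1 kcal/mol reaction energy in electronic energy between the minima at the two ends of the path at B3LYP-D3(BJ)/def2-SVP in the gas phase. The def2-SVP basis is too small for the bonds of oxidised sulfur. With the geometries unchanged, a better level, ωB97M-V/def2-TZVP, gives this step a reaction energy of -48.1 kcal/mol.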